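A student asks: when this methoxy-substituted furan meets this aldehyde, which carbon of the ring takes which end of the carbonyl group, and how do the endo and exo versions compare?

Let us begin with the two molecules as drawn. The furan is `CO[c:7]1o[cH:5][cH:4][cH:8]1`. Its ring oxygen has two carbon neighbours, C7 and C5. C7 carries the methoxy group, and C5 carries a hydrogen atom. The other two ring carbons, C8 next to C7 and C4 next to C5, carry one hydrogen atom each. The aldehyde is `C1COC(C[CH:9]=[O:3])O1`. Its carbonyl group is made up of C9 and O3, and C9 carries a hydrogen atom and a methylene group. That methylene group is attached to a five-membered ring with two oxygen atoms in it.

The carbonyl group can add across the furan at C5 and C7, and it can do so in two orientations. Drawn one way, the reaction is `CO[c:7]1o[cH:5][cH:4][cH:8]1.C1COC(C[CH:9]=[O:3])O1>>CO[C@:7]12O[C@H:5]([CH:4]=[CH:8]1)[O:3][C@@H:9]2CC1OCCO1`. Here C7-C9 forms and C5-O3 forms, and this orientation goes by the name ortho. Drawn the other way, it is `CO[c:7]1o[cH:5][cH:4][cH:8]1.C1COC(C[CH:9]=[O:3])O1>>CO[C@:7]12O[C@H:5]([CH:4]=[CH:8]1)[C@H:9](CC1OCCO1)[O:3]2`. Here C5-C9 forms and C7-O3 forms, and this orientation goes by the name meta. Each orientation comes in an endo and an exo form with the same new bonds, which gives four paths: endo ortho, exo ortho, endo meta and exo meta. On all four, C9-O3 drops to a single bond and C4-C8 rises to a double bond. At each transition state the reacting atoms form a ring of six atoms.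

Three questions are open. How far has each new bond come at each transition state? How high is each barrier? And what goes with the barrier across the four paths?

Take the bonds. The bond orders are of Wiberg's kind, in the IAO basis and the charges are IAO charges, at B3LYP-D3(BJ)/def2-SVP. In the calculation, the transition state is central in all four paths. In the ortho orientation, C7-C9 has made 60% of its change in bond order at the transition state of the endo ortho path, and C5-O3 has made 39% of its change in bond order. For its exo counterpart, C7-C9 has made 58% of its change in bond order at the transition state of the exo ortho path, and C5-O3 has made 43% of its change in bond order. In the meta orientation, C5-C9 has made 64% of its change in bond order at the transition state of the endo meta path, and C7-O3 has made 27% of its change in bond order. For its exo counterpart, C5-C9 has made 63% of its change in bond order at the transition state of the exo meta path, and C7-O3 has made 27% of its change in bond order.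

Now the heights of the four barriers. The setting, unless another is named: electronic energy, ωB97M-V/def2-TZVP//B3LYP-D3(BJ)/def2-SVP, the gas phase, with a barrier measured from the separated molecules. In rising order of the barrier in electronic energy above the separated molecules at ωB97M-V/def2-TZVP//B3LYP-D3(BJ)/def2-SVP in the gas phase: the exo meta path, 14.5 kcal/mol, and the endo meta path, 14.7 kcal/mol, about the same; the endo ortho path, 24.3 kcal/mol; the exo ortho path, 27.2 kcal/mol. Within the meta orientation, the barrier in electronic energy above the separated molecules at ωB97M-V/def2-TZVP//B3LYP-D3(BJ)/def2-SVP in the gas phase of the endo meta path and that of the exo meta path lie 0.2 kcal/mol apart, which counts as about the same. For these two paths, the exo meta path and the endo meta path lie too close to name a winner. Across the two orientations, the barrier in electronic energy above the separated molecules at ωB97M-V/def2-TZVP//B3LYP-D3(BJ)/def2-SVP in the gas phase of the exo meta path lies 9.8 kcal/mol below that of the endo ortho path. On the exo side, the barrier in electronic energy above the separated molecules at ωB97M-V/def2-TZVP//B3LYP-D3(BJ)/def2-SVP in the gas phase of the exo ortho path lies 12.7 kcal/mol above that of the exo meta path. Over the whole series the calculation has a range of 12.7 kcal/mol between the lowest and the highest value of the barrier in electronic energy above the separated molecules at ωB97M-V/def2-TZVP//B3LYP-D3(BJ)/def2-SVP in the gas phase in the series.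

What sets the transition states apart? Begin with the new bonds: which of the two has come further on a given path? At the transition state of the endo ortho path, C5-O3 is less advanced than C7-C9. On the meta side, at the transition state of the endo meta path, C5-C9 is further along than C7-O3, and C5-C9 is further along than C7-O3 at the transition state of the exo meta path.

Now the charges, beginning with the furan carbons that receive the new bonds. In the ortho orientation, C7 and C5 carry a charge of 0.34 e on C7 at the transition state of the endo ortho path and a charge of 0.17 e on C5. The other ortho path has a charge of 0.35 e on C7 at the transition state of the exo ortho path and a charge of 0.17 e on C5. In the meta orientation, C5 and C7 carry a charge of 0.02 e on C5 at the transition state of the endo meta path and a charge of 0.48 e on C7. The other meta path has a charge of 0.02 e on C5 at the transition state of the exo meta path and a charge of 0.48 e on C7.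

Turning to the aldehyde, at C9, in rising order of the charge on C9 at the transition state: the endo ortho path, 0.11 e, and the exo ortho path, 0.11 e, about the same; the endo meta path, 0.15 e, and the exo meta path, 0.15 e, about the same. Does the charge on C9 at the transition state go along with the barrier? Among the four paths, in every pair that differs in both, the lower barrier in electronic energy above the separated molecules at ωB97M-V/def2-TZVP//B3LYP-D3(BJ)/def2-SVP in the gas phase goes with the more positive charge on C9 at the transition state; in one further pair the barrier differs though that charge does not. Now O3. At this atom, in rising order of the charge on O3 at the transition state: the endo meta path, -0.56 e, and the exo meta path, -0.56 e, about the same; the endo ortho path, -0.49 e, and the exo ortho path, -0.48 e, about the same. Does the charge on O3 at the transition state go along with the barrier? Among the four paths, in every pair that differs in both, the lower barrier in electronic energy above the separated molecules at ωB97M-V/def2-TZVP//B3LYP-D3(BJ)/def2-SVP in the gas phase goes with the more negative charge on O3 at the transition state; in one further pair the barrier differs though that charge does not. Now the reaction energies. In rising order of the reaction energy in electronic energy between the separate, relaxed molecules of the two sides at ωB97M-V/def2-TZVP//B3LYP-D3(BJ)/def2-SVP in the gas phase: the exo meta path, -8.2 kcal/mol; the endo meta path, -7.0 kcal/mol; the exo ortho path, -3.0 kcal/mol, and the endo ortho path, -2.4 kcal/mol, about the same. Does the reaction energy go along with the barrier here? Among the four paths, in every pair that differs in both, the lower barrier in electronic energy above the separated molecules at ωB97M-V/def2-TZVP//B3LYP-D3(BJ)/def2-SVP in the gas phase goes with the lower reaction energy between the separate, relaxed molecules of the two sides; in one further pair the barrier differs though the reaction energy does not.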